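What sits where: `FC(F)[CH2:4][OH:1].CC(=O)OC[C:3](C(F)F)=[O:8]>>FC(F)[CH:4]=[O:1].CC(=O)OC[C@H:3](C(F)F)[OH:8]`. C4 carries a difluoromethyl group, the hydroxyl oxygen O1 with its H1, and H4. C3 is a carbonyl carbon, double-bonded to O8, with a difluoromethyl group on one side and an acetoxymethyl group on the other. Reading across the arrow, H4-C3 and H1-O8 form, while H4-C4 and O1-H1 break. C4-O1 rises to a double bond and C3-O8 drops to a single bond.

The step drawn here, read from left to right, is an uncatalysed transfer of two hydrogens from an alcohol to a carbonyl group.

The forecaster pictured both hydrogens moving in one concerted event. It reasoned that no metal or acid template would be there to hold the cycle together. It thought that two hydrogens in transit at once and a pyramidalised carbonyl would be costly. It expected the two groups on C3 to make that carbon eager for hydride and to lower the barrier somewhat against a plain ketone. It reasoned that the ketone would also be destabilised against its alcohol. The forecaster argued that the difluoromethyl group beside C4 would make H4 less willing to leave and would work against the reaction. It concluded that the activated ketone would cancel the usual cost of turning a primary alcohol and a ketone into an aldehyde and a secondary alcohol, and that the balance should tip toward the products.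

Now the calculation. For the notes, unless something else is named, barriers are counted from the separated molecules and given in electronic energy, in the gas phase, at ωB97M-V/def2-TZVP//B3LYP-D3(BJ)/def2-SVP. The saddle point comes out with a barrier of 29.9 kcal/mol above the separated molecules, in electronic energy at ωB97M-V/def2-TZVP//B3LYP-D3(BJ)/def2-SVP in the gas phase. As to the climb, the blind forecast of 42.0 kcal/mol for the barrier in electronic energy above the separated molecules at ωB97M-V/def2-TZVP//B3LYP-D3(BJ)/def2-SVP in the gas phase lies 12.1 kcal/mol over the calculated value.

The zero can move: the same saddle point also has a barrier of 35.7 kcal/mol above the complex of the two partners, in electronic energy at ωB97M-V/def2-TZVP//B3LYP-D3(BJ)/def2-SVP in the gas phase. Next, the distance between the two zeros. Counted from the complex of the two partners the barrier in electronic energy at B3LYP-D3(BJ)/def2-SVP in the gas phase is 10.7 kcal/mol higher than counted from the separated molecules. The depth of the complex is no sharp number here: in a double-zeta basis close partners borrow each other's basis functions, and that lowers both the complex and the transition state by a few kcal/mol against the separated molecules.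

Now the level of theory, with the geometries left alone. One set of structures, the saddle point and the minima on both sides as optimised at B3LYP-D3(BJ)/def2-SVP, gives a barrier in electronic energy above the separated molecules in the gas phase of 18.2 kcal/mol at B3LYP-D3(BJ)/def2-SVP, 21.4 kcal/mol at B3LYP-D3(BJ)/6-31G(d), 27.3 kcal/mol at B3LYP-D3(BJ)/def2-TZVP, 28.8 kcal/mol at M06-2X/def2-TZVP and 29.9 kcal/mol at ωB97M-V/def2-TZVP. Three shifts are worth writing down. Keeping the functional, from B3LYP-D3(BJ)/def2-SVP to B3LYP-D3(BJ)/6-31G(d)//B3LYP-D3(BJ)/def2-SVP the barrier, counted from the separated molecules, rises by 3.2 kcal/mol; both barriers are in electronic energy in the gas phase. Keeping it again, from B3LYP-D3(BJ)/def2-SVP to B3LYP-D3(BJ)/def2-TZVP//B3LYP-D3(BJ)/def2-SVP the barrier, counted from the separated molecules, rises by 9.1 kcal/mol; both barriers are in electronic energy in the gas phase. Changing the functional as well, from B3LYP-D3(BJ)/def2-SVP to M06-2X/def2-TZVP//B3LYP-D3(BJ)/def2-SVP the barrier, counted from the separated molecules, rises by 10.6 kcal/mol; both barriers are in electronic energy in the gas phase.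

Last, where the step leads. The step has a 1.9 kcal/mol reaction energy between the separate, relaxed molecules of the two sides, in electronic energy at ωB97M-V/def2-TZVP//B3LYP-D3(BJ)/def2-SVP in the gas phase. The blind forecast of -2.0 kcal/mol for the reaction energy in electronic energy between the separate, relaxed molecules of the two sides at ωB97M-V/def2-TZVP//B3LYP-D3(BJ)/def2-SVP in the gas phase lies 3.9 kcal/mol under the calculated value. The path has a 2.1 kcal/mol reaction energy between the minima at the two ends of the path, in electronic energy at ωB97M-V/def2-TZVP//B3LYP-D3(BJ)/def2-SVP in the gas phase. The path also has a 2.2 kcal/mol reaction energy between the minima at the two ends of the path, in electronic energy at B3LYP-D3(BJ)/def2-SVP in the gas phase.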